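How far along its path does the saddle point of the step `CC(C)O[C:5]1=[CH:6][C@@H:4](C)[S:2](=O)(=O)[CH2:7]1>>CC(C)O[C:5](/[CH:6]=[CH:4]\C)=[CH2:7].O=[S:2]=O` lie, and where does that place it among the steps of its class?

Two bonds have to break, C4-S2 and C7-S2, and both of them end at the sulfur atom S2. Three further bonds change their order: C4-C6 rises to a double bond, C5-C7 rises to a double bond, and C6-C5 drops to a single bond. The step drawn here, read from left to right, is a cheletropic loss of sulfur dioxide from a 3-sulfolene to a diene.

The reactant, `CC(C)O[C:5]1=[CH:6][C@@H:4](C)[S:2](=O)(=O)[CH2:7]1`, is a five-membered ring of one sulfur atom and four carbon atoms. The sulfur atom S2 carries two oxo groups, and its two ring neighbours are C4 and C7. C4 is a saturated ring carbon that bears one hydrogen and a methyl group, and it is the stereocentre of the molecule. C7 is a methylene carbon, with two hydrogens and the ring neighbours S2 and C5. The two carbon atoms bonded to S2 thus differ as drawn: C4 bears the methyl group, while C7 bears hydrogens alone. C5 and C6 are the two carbon atoms of the ring double bond. C5 bears the isopropoxy group through its oxygen atom, and C6 bears one hydrogen. The isopropoxy group therefore stands on the ring carbon next to C7, and C6 lies between C5 and the methyl-bearing C4.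

The products are `[CH2:7]=[C:5](/[CH:6]=[CH:4]\C)OC(C)C` and `O=[S:2]=O`. The first of these is an open-chain diene that holds all four ring carbons in the sequence C7, C5, C6, C4. In it, C7 is a methylene end, C5 is an inner carbon that still bears the isopropoxy group, and C6 is an inner carbon with one hydrogen. C4 stands at the other end of the diene with its methyl group and one hydrogen, and it is no stereocentre here. The double bond between C4 and C6 is drawn cis, with the methyl group and C5 on the same side. The second product is sulfur dioxide, in which S2 keeps both of its oxygen atoms. All three species are drawn neutral.

Counted from the minimum at the reactant end of the path, the energies are electronic, at B3LYP-D3(BJ)/def2-SVP in the gas phase; how far a bond has come is measured by the share made of its change in Wiberg bond order from end to end of the path. The step has a barrier of 19.6 kcal/mol and a reaction energy of -1.0 kcal/mol. The saddle point in numbers: C4-S2 2.47 Å (bond order 0.27) and C7-S2 2.08 Å (bond order 0.51). There the two breaking bonds have come 51% of their way on the mean; in its class, 408 steps computed alike, the median is 54% and eight of ten lie between 50% and 58%: this step lies at the lower edge of that span, within a point of its end. These steps split at their median reaction energy, +1.1 kcal/mol: the half with the lower reaction energies has its saddle points at a median of 54%, the other half at 55%: within a point of each other: in this class the two halves do not part; this step is of the half with the lower reaction energies. Three classes computed alike, in the order of their median reaction energies, each with that median and with the median of how far the bonds have come at its saddle points: 78 steps of the kind a Diels-Alder reaction with an alkyne as the dienophile: -54.9 kcal/mol, 29%; 54 steps of the kind a ring closure of an alpha-diazoimine to a 1,2,3-triazole: -22.4 kcal/mol, 20%; this step's own class, 408 steps: +1.1 kcal/mol, 54%. Eight of ten or more of the steps of this step's class keep within 4 points of its median; allow for as much on a next step of the class. On the same geometries the more reliable ωB97M-V/def2-TZVP gives this step a barrier of 34.5 kcal/mol and a reaction energy of +14.0 kcal/mol. In electronic energy the step is therefore uphill, not downhill. At ωB97M-V/def2-TZVP the median reaction energy for this step's class would be about +14 kcal/mol in place of +1.1 kcal/mol.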